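Student: If this ring throws out carbon monoxide, where along the way do its two ring bonds give, and how high is the climb?

Start with what is drawn. The reactant `CCC[C:2]1=[CH:9][CH2:7][C:8](=[O:4])[CH2:5]1` is a five-membered ring. The carbonyl carbon C8 carries the oxygen O4 and sits between two methylene groups, C7 and C5. Across the ring lies the double bond between C2 and C9. C2 bears the propyl chain and is the neighbour of C5. C9 bears only a hydrogen and is the neighbour of C7. The products are the open-chain diene `CCC[C:2]([CH:9]=[CH2:7])=[CH2:5]` and carbon monoxide, `[C-:8]#[O+:4]`. Reading one side against the other, C7-C8 breaks and C5-C8 breaks. C7-C9 rises to a double bond, and so does C2-C5. C9-C2 drops to a single bond. The carbonyl fragment leaves as a molecule of its own, and C8-O4 rises to a triple bond.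

What would someone say who had only these drawings? The forecaster reasoned that the electrons of the two breaking bonds would flow into the two new double bonds while the leaving fragment keeps a pair on carbon, so that the ring could open in a single stage with no intermediate. The forecaster thought that cutting two ring bonds at the carbonyl carbon would be costly, and that the payback from the conjugated diene and from carbon monoxide would arrive only towards the end, so a high barrier was expected. The forecaster judged the two sides of the reaction to be close in energy, and it reasoned that the transition state should therefore be central. The propyl group was, in the forecaster's view, the only source of asymmetry. The forecaster argued that the allylic character developing at C5 would be supported by the alkyl group on C2, which is probably mistaken, as C2 is the middle carbon of that allyl unit, where an alkyl group helps little; on that premise, C5-C8 was expected to change before C7-C8.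

Now walk the path from the ring end. Two conventions come beforehand. For the energies, the level is B3LYP-D3(BJ)/def2-SVP in the gas phase and the energies are given in electronic energy, unless something else is named; a barrier is counted from the minimum at the reactant end of the path. For the bonds, by bond order is meant the Wiberg bond order in the IAO basis, by charge the IAO charge.

Keep your eye on the two bonds that C8 makes to its methylene neighbours, and set the two lengths side by side. Part of the way up, at 26% of the stretch of the path in which the bonds change the electronic energy at B3LYP-D3(BJ)/def2-SVP in the gas phase is 39.9 kcal/mol above the minimum at the reactant end of the path, with C7-C8 at 1.86 Å (bond order 0.74), C5-C8 at 1.84 Å (0.75).

Next, look for the top. In the calculation, the transition state lies at 51% of the stretch of the path in which the bonds change. On its position, the blind forecast that the transition state would be central holds: judged by how far the bond changes have come, the transition state is central. The height there comes out as a 53.9 kcal/mol barrier in electronic energy above the minimum at the reactant end of the path at B3LYP-D3(BJ)/def2-SVP in the gas phase. On the same geometries, a second functional yields a 56.4 kcal/mol barrier in electronic energy above the minimum at the reactant end of the path at ωB97M-V/def2-TZVP//B3LYP-D3(BJ)/def2-SVP in the gas phase. As for the height, the blind forecast of 50.0 kcal/mol for the barrier in electronic energy above the minimum at the reactant end of the path at B3LYP-D3(BJ)/def2-SVP in the gas phase was 3.9 kcal/mol too low.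

Beyond the top, watch the same two distances again as carbon monoxide draws away from the diene. Close to the end of the stretch, at 99% of the stretch of the path in which the bonds change the electronic energy at B3LYP-D3(BJ)/def2-SVP in the gas phase is 37.6 kcal/mol above the minimum at the reactant end of the path, with C7-C8 at 2.70 Å (bond order 0.05), C5-C8 at 2.67 Å (0.06). At this level, with the bond changes nearly complete, the path lies further uphill than the forecaster's guess of two sides close in energy would suggest.

Two questions are left, and both concern the way the two bonds share the work. Now the sequence. The blind forecast that C5-C8 would change before C7-C8 along the path does not hold: along the path C7-C8 and C5-C8 change together. What remains is the number of stages: the forecast that the path would run in one stage holds: along the path the bonds change in one stage.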